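Both members carry the same reacting unit. In the cyano member, `N#C[C:4](=O)[CH:9]=[O:3]`, the aldehyde carbon C9 is double-bonded to O3 and single-bonded to C4, and C4 is itself a carbonyl carbon that bears the cyano group. In the methylamino member, `CN[C:4](=O)[CH:9]=[O:3]`, everything is the same except that C4 bears a methylamino group. The varied group stands directly on an atom that takes part in both bond changes.

What has to happen? The drawn step for the cyano member is `N#C[C:4](=O)[CH:9]=[O:3]>>N#C[C:4](=O)[O+:3]=[CH-:9]`. The new bond O3-C4 forms and C9-C4 breaks, and the three reacting atoms make a ring of three at the transition state. The product is drawn with a positive formal charge on O3 and a negative one on C9.

What would one expect from the change of group? The forecaster pictured O3 attacking C4 as an electrophile while the electron pair of the old bond stays on C9. It reasoned that a cyano group should make C4 more open to that attack and should steady the charge gathering around it. The forecaster argued that the nitrogen lone pair of the methylamino group would conjugate into the carbonyl, and that this conjugation would be given up as C4 turns pyramidal. The cyano member was expected to have the lower barrier, by a gap of several units.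

To fix the terms, what follows is electronic energy at ωB97M-V/def2-TZVP on geometries from B3LYP-D3(BJ)/def2-SVP in the gas phase wherever nothing else is named, with each barrier counted from the minimum at the reactant end of the path. On the order of the two members, the blind forecast that the cyano member would have the lower barrier holds: the barrier in electronic energy above the minimum at the reactant end of the path at ωB97M-V/def2-TZVP//B3LYP-D3(BJ)/def2-SVP in the gas phase for the cyano member, 66.5 kcal/mol, is lower than that for the methylamino member, 81.4 kcal/mol. In the calculation, the barrier in electronic energy above the minimum at the reactant end of the path at ωB97M-V/def2-TZVP//B3LYP-D3(BJ)/def2-SVP in the gas phase of the methylamino member lies 14.9 kcal/mol above that of the cyano member. The blind forecast of 6.0 kcal/mol for the gap by which the cyano member would lie below the other, both barriers taken in electronic energy above the minimum at the reactant end of the path at ωB97M-V/def2-TZVP//B3LYP-D3(BJ)/def2-SVP in the gas phase, came out 8.9 kcal/mol too small.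

Where does each step end? According to the computed end points, the reaction energy in electronic energy between the minima at the two ends of the path at ωB97M-V/def2-TZVP//B3LYP-D3(BJ)/def2-SVP in the gas phase for the cyano member, 55.0 kcal/mol, and that for the methylamino member, 54.6 kcal/mol, are about the same.

How do the two transition states look? For what comes next, the bond orders are of Wiberg's kind, in the IAO basis and the charges are IAO charges, at B3LYP-D3(BJ)/def2-SVP. The computed bond orders say that the two members are about the same in the mean share of their change in bond order that the two forming and breaking bonds have made and the synchronicity, all at the transition state.

The group stands on C4. At that atom, the charge on C4 at the transition state of the methylamino member, 0.55 e, is more positive than that at the transition state of the cyano member, 0.46 e. At the oxygen that bonds to it, the charge on O3 at the transition state of the methylamino member, -0.29 e, is more negative than that at the transition state of the cyano member, -0.23 e. On the carbon that is left, the charge on C9 at the transition state of the cyano member, 0.03 e, is more positive than that at the transition state of the methylamino member, -0.02 e.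

Which charge goes with the barrier in this pair?

In this pair the lower barrier in electronic energy above the minimum at the reactant end of the path at ωB97M-V/def2-TZVP//B3LYP-D3(BJ)/def2-SVP in the gas phase goes with the more positive charge on C9 at the transition state.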